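The bonds to make and break in `C[C:3](=[CH:1][C:2](C)(C)[CH3:5])[CH3:6]>>C[C:3]([CH:1]=[C:2](C)C)=[CH2:6].[CH4:5]`: C5-H6 has to be made, C6-H6 and C2-C5 have to be broken. That is one bond formed and two broken, all in this one step. By its class are meant the steps of two public data sets, computed anew, that share its pattern of bonds formed, broken and changed in order between the same elements.

Start with the reactant, `C[C:3]([CH3:6])=[CH:1][C:2](C)(C)[CH3:5]`, a neutral open-chain alkene with eight carbons, all its other atoms hydrogens. Its double bond joins C3 to C1. C1 carries one hydrogen and has C2 as its other carbon neighbour. C3 bears an unlabelled methyl group and also the methyl carbon C6, and H6 is one of the three hydrogens on C6. C2 is a quaternary carbon: it holds two unlabelled methyl groups and the methyl carbon C5. Counted along the chain, the atoms that take part run C6, C3, C1, C2, C5, with H6 on C6 at one end and C5 at the other.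

In this step H6 is handed from C6 to C5, and C5 parts from C2. At the saddle point the reacting atoms form a ring of six atoms: H6, C6, C3, C1, C2 and C5. Along the chain, C6-C3 rises to a double bond, C3-C1 drops to a single bond and C2-C1 rises to a double bond.

One molecule gives two. The first is the diene `[CH2:6]=[C:3](C)[CH:1]=[C:2](C)C`, with its two new double bonds: C6 is now a methylene end, and C2 bears its two unlabelled methyl groups and no third. The second is methane, `[CH4:5]`, made of C5 with the former H6 on it.

On geometries from B3LYP-D3(BJ)/def2-SVP throughout: electronic energies in the gas phase, with barriers from the minimum at the reactant end of the path.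

+1.0 kcal/mol: by so much this step's barrier moves from M06-2X/def2-TZVP, 82.6 kcal/mol, to ωB97M-V/def2-TZVP, 83.6 kcal/mol.

In its class, 30 steps computed alike, the same change comes to +1.0 kcal/mol in the median and to between +0.4 kcal/mol and +1.8 kcal/mol in eight of ten: this step lies inside that span.

In eight of ten or more of these steps the class's median, added to the barrier at M06-2X/def2-TZVP, gave the barrier at ωB97M-V/def2-TZVP to within 0.8 kcal/mol: on a next step of the class computed alike allow for that much.

For this step too the sum came within the allowance: 83.6 kcal/mol, 0.0 kcal/mol from its barrier at ωB97M-V/def2-TZVP; without the median added the miss is 1.0 kcal/mol; this step is itself among the 30 steps counted.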